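Start with what is drawn. The azide `N#Cc1cccc([N:9]=[N+:2]=[N-:6])c1` has its aryl ring on N9, N2 in the middle of the chain and N6 at the free end. The ring also carries a cyano group, meta to the azide. The alkyne `C1CC1[C:7]#[CH:1]` has a cyclopropyl ring on C7, and C1 is the terminal carbon with its hydrogen. Each partner thus offers two reacting ends, and two ends on each side can pair in two ways. Either pairing closes a five-membered ring with three nitrogens in a row.

One way is the substituted carbon at terminal nitrogen path, `N#Cc1cccc([N:9]=[N+:2]=[N-:6])c1.C1CC1[C:7]#[CH:1]>>N#Cc1cccc(-[n:9]2[n:2][n:6][c:7](C3CC3)[cH:1]2)c1`. Here N9-C1 forms and N6-C7 forms, and the cyclopropyl ring ends up on the carbon bonded to the terminal nitrogen. The other way is the substituted carbon at substituted nitrogen path, `N#Cc1cccc([N:9]=[N+:2]=[N-:6])c1.C1CC1[C:7]#[CH:1]>>N#Cc1cccc(-[n:9]2[n:2][n:6][cH:1][c:7]2C2CC2)c1`. Here N9-C7 forms and N6-C1 forms, and C7 with its cyclopropyl ring ends up bonded to N9 with its aryl ring.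

What would one guess from the drawings alone? The forecaster reasoned that the cyano group would pull electron density out of the azide. It reasoned that the cyclopropyl group would donate somewhat into the triple bond. The forecaster expected that the filled orbital of the alkyne would meet the empty orbital of the azide. The largest filled lobe should sit on C1, and N6 should be the more electrophilic end. The forecaster judged that pairing C1 with N6 would be the electronically matched choice. That pairing would also put the cyclopropyl group and the aryl ring on adjacent ring atoms, and the forecaster thought that this would bring them close. The forecaster argued that the compact cyclopropyl group and a twisting aryl ring would keep that penalty in check. The rival pairing would relieve the closeness but would mismatch the electronic preference. The forecaster expected that electronic matching would win narrowly, with the substituted carbon at substituted nitrogen path having the lower barrier by a small margin.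

Now the energies. The level is ωB97M-V/def2-TZVP//B3LYP-D3(BJ)/def2-SVP in the gas phase, the energies are given in electronic energy and a barrier is counted from the separated molecules, unless something else is named. Turning to the barriers of the two paths, the blind forecast that the substituted carbon at substituted nitrogen path would have the lower barrier holds: the barrier in electronic energy above the separated molecules at ωB97M-V/def2-TZVP//B3LYP-D3(BJ)/def2-SVP in the gas phase on the substituted carbon at terminal nitrogen path, 20.0 kcal/mol, is higher than that on the substituted carbon at substituted nitrogen path, 18.7 kcal/mol. The blind forecast of 1.2 kcal/mol for the gap by which the substituted carbon at substituted nitrogen path would lie below the other, both barriers taken in electronic energy above the separated molecules at ωB97M-V/def2-TZVP//B3LYP-D3(BJ)/def2-SVP in the gas phase, came out 0.1 kcal/mol too small, which counts as a hit. Set side by side, the barrier in electronic energy above the separated molecules at ωB97M-V/def2-TZVP//B3LYP-D3(BJ)/def2-SVP in the gas phase of the substituted carbon at terminal nitrogen path lies 1.3 kcal/mol above that of the substituted carbon at substituted nitrogen path. The substituted carbon at substituted nitrogen path is favoured over the substituted carbon at terminal nitrogen path, of the paths computed.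

What do the two saddle points look like? Both forming bonds of each path are worth reading, by length and by bond order. The bond orders are of Wiberg's kind, in the IAO basis, at B3LYP-D3(BJ)/def2-SVP. At the one saddle point, N6-C7 at the transition state of the substituted carbon at terminal nitrogen path, 2.15 Å, is shorter than N9-C1, 2.23 Å. In bond order, N9-C1 has made 21% of its change in bond order at the transition state of the substituted carbon at terminal nitrogen path, and N6-C7 has made 23% of its change in bond order. N6-C7 and N9-C1 are about equally far along at the transition state of the substituted carbon at terminal nitrogen path.

Over on the rival path, N6-C1 at the transition state of the substituted carbon at substituted nitrogen path, 2.06 Å, is shorter than N9-C7, 2.34 Å. Its bond orders come next: N9-C7 has made 17% of its change in bond order at the transition state of the substituted carbon at substituted nitrogen path, and N6-C1 has made 26% of its change in bond order.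

Where do the saddle points stand along their paths? The transition state is early in both paths.

And the two products, each with its own placement of the cyclopropyl ring? The reaction energy in electronic energy between the separate, relaxed molecules of the two sides at ωB97M-V/def2-TZVP//B3LYP-D3(BJ)/def2-SVP in the gas phase on the substituted carbon at substituted nitrogen path, -71.2 kcal/mol, and that on the substituted carbon at terminal nitrogen path, -72.1 kcal/mol, are about the same.

A second pair of barriers closes these notes: the barrier in electronic energy above the separated molecules at B3LYP-D3(BJ)/def2-SVP in the gas phase on the substituted carbon at terminal nitrogen path, 14.3 kcal/mol, is higher than that on the substituted carbon at substituted nitrogen path, 12.4 kcal/mol.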